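A: In `CC(C)(C)O[C:10]1=[C:2](C(F)(F)F)[O:5][C:4](=[O:1])[C:3]1=[O:6]` the tert-butoxy group sits on C10 and the trifluoromethyl group on C2, and those two carbons share the ring double bond.

B: What completes the ring?

A: C2 also carries O5, and O5 links on to C4. C4 bears the carbonyl oxygen O1, C3 bears the carbonyl oxygen O6, and C3 closes the ring back to C10. That is a five-membered ring with two neighbouring carbonyl carbons, C4 and C3.

B: Then C4 sits between the ring oxygen and a carbonyl carbon. What does the reaction do there?

A: The reaction as drawn is `CC(C)(C)O[C:10]1=[C:2](C(F)(F)F)[O:5][C:4](=[O:1])[C:3]1=[O:6]>>CC(C)(C)O[C:10]([C:2](C(F)(F)F)=[O:5])=[C:3]=[O:6].[C-:4]#[O+:1]`.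

B: So C4 departs with O1 as carbon monoxide?

A: Yes. O5-C4 breaks and C4-C3 breaks, which frees C4 from the ring. C4-O1 rises to a triple bond, and `[C-:4]#[O+:1]` is drawn with a formal negative charge on C4 and a formal positive charge on O1.

B: What remains of the ring?

A: An open chain, `CC(C)(C)O[C:10](=[C:3]=[O:6])[C:2](=[O:5])C(F)(F)F`, running O5, C2, C10, C3, O6. O5-C2 rises to a double bond, so C2 becomes a ketone carbon bearing the trifluoromethyl group. C10-C2 drops to a single bond. C3-C10 rises to a double bond, which gives a ketene with the tert-butoxy group on C10.

B: And O6?

A: C3-O6 is drawn double on both sides of the arrow.

B: Does any bond form between atoms that were apart?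

A: None as drawn: there are two breaks, and every other change lies between atoms already joined.

B: How high is the barrier to this ring opening?

A: No structure was relaxed in a solvent: each number there rests on single points at the gas-phase geometries and is set against the gas phase; energies are electronic, at B3LYP-D3(BJ)/def2-SVP, the barrier counted from the minimum at the reactant end of the path; 0.5 kcal/mol or less counts as about the same. The calculation gives this ring opening a barrier of 29.9 kcal/mol in the gas phase.

B: The conductor-like model raises the barrier by 1.4 kcal/mol in acetonitrile and raises it by 0.8 kcal/mol in toluene.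

A: C10 keeps its tert-butoxy group on both sides of the arrow.

B: SMD raises the barrier by 2.7 kcal/mol in acetonitrile and raises it by 1.8 kcal/mol in toluene.

A: Between the conductor-like model and SMD the barrier differs most for acetonitrile: by 1.3 kcal/mol, SMD's being the higher.

B: C2 keeps its trifluoromethyl group on both sides of the arrow.

A: The charges are IAO charges.

B: The labelled atoms are the ring atoms C10, C2, O5, C4 and C3 and the carbonyl oxygens O1 and O6; at them O5-C4 and C4-C3 break, O5-C2 and C3-C10 rise to double bonds, C4-O1 rises to a triple bond, C10-C2 drops to a single bond, and C3-O6 is drawn double on both sides.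

A: The labelled atoms bear 0.16 e less charge, whatever its sign, at the transition state than at the reactant end of the path. Take 100 steps computed alike whose labelled atoms bear over 0.10 e less charge, signs aside, at the transition state: acetonitrile in the conductor-like model lowers the barrier in 31 of them, leaves it about the same in 35 and raises it in 34; this step is among the 34 with the higher barrier; in SMD acetonitrile raises this step's barrier.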